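Bonds that change in `CC(C)[C@@:7]1(C)[C:9](C)=[CH:8][C:6]1=O>>CC(C)/[C:7](C)=[C:9](/C)[CH:8]=[C:6]=O`: C6-C7 breaks, C6-C8 rises to a double bond, C9-C7 rises to a double bond, and C8-C9 drops to a single bond. Reading the left side: a four-membered ring holding a ketone carbonyl and one ring double bond. C7 carries a methyl and an isopropyl group, C9 a methyl group, C8 a hydrogen. On the right the chain is open, and C6 keeps its oxygen, now with double bonds on both sides. As drawn, from left to right, this step is an electrocyclic ring opening of a cyclobutenone to a vinylketene.

So what do I write down as the barrier of this one saddle point? How high does it stand, how far does the number move from one kind of energy to the next, and from which minimum does the count begin?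

Convention for these notes: what follows is electronic energy at ωB97M-V/def2-TZVP on geometries from B3LYP-D3(BJ)/def2-SVP in the gas phase wherever nothing else is named, with each barrier counted from the reactant at its lowest located minimum. For the electronic energy, the calculation gives a barrier in electronic energy above the reactant at its lowest located minimum at ωB97M-V/def2-TZVP//B3LYP-D3(BJ)/def2-SVP in the gas phase that comes to 33.3 kcal/mol.

Next rung of the ladder: the step has a barrier in electronic energy with zero-point energy above the reactant at its lowest located minimum at ωB97M-V/def2-TZVP//B3LYP-D3(BJ)/def2-SVP in the gas phase that comes to 31.5 kcal/mol. As a correction on its own, going from electronic energy to electronic energy with zero-point energy at B3LYP-D3(BJ)/def2-SVP in the gas phase lowers the barrier, counted from the reactant at its lowest located minimum, by 1.9 kcal/mol. One rung on, the step shows a barrier in enthalpy above the reactant at its lowest located minimum at ωB97M-V/def2-TZVP//B3LYP-D3(BJ)/def2-SVP in the gas phase that comes to 31.6 kcal/mol. Taken as a correction, going from electronic energy to enthalpy at B3LYP-D3(BJ)/def2-SVP in the gas phase lowers the barrier, counted from the reactant at its lowest located minimum, by 1.7 kcal/mol.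

Note to self: the free energy of activation is the free-energy difference between the saddle point and the starting minimum, the quantity that enters the rate constant of the step.

The step carries a barrier in free energy (harmonic, 1 atm) above the reactant at its lowest located minimum at ωB97M-V/def2-TZVP//B3LYP-D3(BJ)/def2-SVP in the gas phase that comes to 31.2 kcal/mol. As a correction, going from electronic energy to free energy (harmonic, 1 atm) at B3LYP-D3(BJ)/def2-SVP in the gas phase lowers the barrier, counted from the reactant at its lowest located minimum, by 2.1 kcal/mol. Now the low modes: swapping their treatment gives a barrier in free energy (low modes after Grimme, 1 atm) above the reactant at its lowest located minimum at ωB97M-V/def2-TZVP//B3LYP-D3(BJ)/def2-SVP in the gas phase that comes to 31.3 kcal/mol. Now the standard state: the harmonic treatment carries a barrier in free energy (harmonic, 1 M) above the reactant at its lowest located minimum at ωB97M-V/def2-TZVP//B3LYP-D3(BJ)/def2-SVP in the gas phase that comes to 31.2 kcal/mol, and the Grimme treatment carries a barrier in free energy (low modes after Grimme, 1 M) above the reactant at its lowest located minimum at ωB97M-V/def2-TZVP//B3LYP-D3(BJ)/def2-SVP in the gas phase that comes to 31.3 kcal/mol.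

Last question on my list: where does the count start? This is one molecule with no partner to separate from, so the zero lies on the reactant itself. Everything so far starts from its lowest minimum. The minimum at the reactant end of the path is a starting point of its own. The step has a barrier in electronic energy above the minimum at the reactant end of the path at ωB97M-V/def2-TZVP//B3LYP-D3(BJ)/def2-SVP in the gas phase that comes to 32.5 kcal/mol.

Where does the step lead? The step has a 2.6 kcal/mol reaction energy in electronic energy between the minima at the two ends of the path at B3LYP-D3(BJ)/def2-SVP in the gas phase. The step shows a 4.3 kcal/mol reaction energy in electronic energy between the minima at the two ends of the path at ωB97M-V/def2-TZVP//B3LYP-D3(BJ)/def2-SVP in the gas phase.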